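Start with what the drawings show. In `C[C:5](O)=[O:2]` the carbon C5 carries a methyl group, a hydroxyl group and the doubly bonded oxygen O2. In `N[C:7](O)=[O:6]` the carbon C7 carries an amino group, a hydroxyl group and the doubly bonded oxygen O6. The product `C[C@@:5]1(O)[O:6][C@:7](N)(O)[O:2]1` has both carbons joined through both oxygens. Two new bonds are needed: C5-O6 forms and O2-C7 forms. Within each partner the old double bond gives way: C5-O2 drops to a single bond, and C7-O6 drops to a single bond. At the saddle point the reacting atoms C5, O6, C7 and O2 form a ring of four atoms.

What has to be known before any height is quoted? The convention must be fixed: the level is B3LYP-D3(BJ)/def2-SVP in the gas phase and the energies are given in electronic energy, unless something else is named; a barrier is counted from the separated molecules. The saddle point and the minima on both sides were optimised there, and each other level enters as single points on those geometries.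

How much does the barrier move when the dispersion-corrected level is exchanged for the one beside it in name? The calculation gives a plain reply: in electronic energy in the gas phase, the change from B3LYP-D3(BJ)/def2-SVP to B3LYP/def2-SVP//B3LYP-D3(BJ)/def2-SVP raises the barrier, counted from the separated molecules, by 4.3 kcal/mol. And what happens on going to the remaining level, with its other basis set? Here the calculation finds that in electronic energy in the gas phase, the change from B3LYP-D3(BJ)/def2-SVP to ωB97M-V/def2-TZVP//B3LYP-D3(BJ)/def2-SVP moves the barrier, counted from the separated molecules, by 0.4 kcal/mol, which counts as about the same.

How high, then, is the climb itself in each case? At the geometry's own level the calculation gives a barrier in electronic energy above the separated molecules at B3LYP-D3(BJ)/def2-SVP in the gas phase that comes to 43.8 kcal/mol. The next level in the same order yields a barrier in electronic energy above the separated molecules at B3LYP/def2-SVP//B3LYP-D3(BJ)/def2-SVP in the gas phase that comes to 48.1 kcal/mol. For the remaining level the calculation gives a barrier in electronic energy above the separated molecules at ωB97M-V/def2-TZVP//B3LYP-D3(BJ)/def2-SVP in the gas phase that comes to 44.1 kcal/mol.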